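In `Br[C:6]([CH:7]=[CH2:1])=[CH2:2].O=[N+]([O-])c1cccc(C[CH:3]=[O:5])c1>>O=[N+]([O-])c1cccc(C[C@H:3]2[CH2:2][C:6](Br)=[CH:7][CH2:1][O:5]2)c1`, bromine stands on C6, the inner carbon of the chain C1, C7, C6, C2, and the chain ends C1 and C2 are unsubstituted methylene carbons. The aldehyde carbon C3 carries one hydrogen and a methylene group leading to a benzene ring with a nitro group in the meta position, and its oxygen O5 has no other neighbour. The step drawn here, read from left to right, is a hetero-Diels-Alder reaction of a diene with a heterodienophile. C2-C3 forms and C1-O5 forms, so a six-membered ring closes. C3-O5 drops to a single bond, C2-C6 and C7-C1 drop to single bonds, and C6-C7 rises to a double bond, with bromine still on C6.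

The forecaster pictured the carbonyl as the electron-poor partner. The forecaster reasoned that the bromine on C6 would do little to raise the nucleophilicity of the diene. The forecaster argued that the methylene would insulate the carbonyl from the nitroaryl group, and that only the sigma framework would carry its pull. The forecaster thought the carbonyl would be sluggish because its pi bond would be strong. For the reaction energy, the forecaster reasoned that three pi bonds would be traded for a carbon-carbon sigma bond, a carbon-oxygen sigma bond and a new carbon-carbon pi bond. The forecaster expected the step to release energy, though less than an all-carbon counterpart would, since the lost carbonyl pi bond would be a strong one.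

Unless something else is named, an energy here is an electronic energy at ωB97M-V/def2-TZVP on geometries from B3LYP-D3(BJ)/def2-SVP in the gas phase and a barrier is counted from the separated molecules. For this step the calculation arrives at a barrier that comes to 23.1 kcal/mol above the separated molecules, in electronic energy at ωB97M-V/def2-TZVP//B3LYP-D3(BJ)/def2-SVP in the gas phase. The blind forecast of 29.0 kcal/mol for the barrier in electronic energy above the separated molecules at ωB97M-V/def2-TZVP//B3LYP-D3(BJ)/def2-SVP in the gas phase was 5.9 kcal/mol too high.

Turning to the level of theory, one set of structures, the saddle point and the minima on both sides as optimised at B3LYP-D3(BJ)/def2-SVP, gives a barrier in electronic energy above the separated molecules in the gas phase of 17.1 kcal/mol at B3LYP-D3(BJ)/def2-SVP, 19.7 kcal/mol at M06-2X/6-31G(d), 23.6 kcal/mol at M06-2X/def2-TZVP, 15.3 kcal/mol at PBE0-D3(BJ)/def2-SVP and 23.1 kcal/mol at ωB97M-V/def2-TZVP. Among the shifts, set against B3LYP-D3(BJ)/def2-SVP, M06-2X/6-31G(d)//B3LYP-D3(BJ)/def2-SVP raises the barrier, counted from the separated molecules, by 2.6 kcal/mol; both barriers are in electronic energy in the gas phase. Next, set against B3LYP-D3(BJ)/def2-SVP, M06-2X/def2-TZVP//B3LYP-D3(BJ)/def2-SVP raises the barrier, counted from the separated molecules, by 6.5 kcal/mol; both barriers are in electronic energy in the gas phase. Last, set against B3LYP-D3(BJ)/def2-SVP, PBE0-D3(BJ)/def2-SVP//B3LYP-D3(BJ)/def2-SVP lowers the barrier, counted from the separated molecules, by 1.8 kcal/mol; both barriers are in electronic energy in the gas phase.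

The step leads to a reaction energy that comes to -24.2 kcal/mol between the minima at the two ends of the path, in electronic energy at ωB97M-V/def2-TZVP//B3LYP-D3(BJ)/def2-SVP in the gas phase. The path also shows a reaction energy that comes to -21.5 kcal/mol between the minima at the two ends of the path, in electronic energy at B3LYP-D3(BJ)/def2-SVP in the gas phase. The calculation further yields a reaction energy that comes to -30.4 kcal/mol between the separate, relaxed molecules of the two sides, in electronic energy at ωB97M-V/def2-TZVP//B3LYP-D3(BJ)/def2-SVP in the gas phase. The blind forecast of -21.0 kcal/mol for the reaction energy in electronic energy between the separate, relaxed molecules of the two sides at ωB97M-V/def2-TZVP//B3LYP-D3(BJ)/def2-SVP in the gas phase was 9.4 kcal/mol too high.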